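`COc1ccccc1[N:9]1[CH2:7][C:8](C)(C)[C:5]1=O`

Look at the groups on the reacting atoms. N9 carries a benzene ring with a methoxy group on the carbon next to the point of attachment. C5 bears the carbonyl oxygen, C8 carries two methyl groups, and C7 is a methylene.

The reactant holds a four-membered ring. The reaction as drawn is `COc1ccccc1[N:9]1[CH2:7][C:8](C)(C)[C:5]1=O>>COc1ccccc1[N:9]=[C:5]=O.C[C:8](C)=[CH2:7]`.

As drawn, from left to right, this step is a [2+2] cycloreversion of a beta-lactam to an alkene and an isocyanate.

Which bonds have to change? C8-C5 breaks and C7-N9 breaks, while N9-C5 rises to a double bond in the isocyanate and C8-C7 rises to a double bond in the alkene. Do the two ring bonds give way in one stage or in two, and which moves first?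

Along the path C7-N9 changes before C8-C5, and along the path the bonds change in one stage.

How long are the two bonds at the saddle point? The calculation starts from a C8-C5 distance of 1.54 Å at the reactant end of the path and a C7-N9 distance of 1.48 Å. The optimised transition state, with a single imaginary frequency of 382i cm-1, has C8-C5 at 1.74 Å and C7-N9 at 2.33 Å at the transition state.

How far has each bond come? By bond order is meant the Wiberg bond order in the IAO basis, by charge the IAO charge, at B3LYP-D3(BJ)/def2-SVP. C8-C5 has made 34% of its change in bond order at the transition state, and C7-N9 has made 77% of its change in bond order.

Where does this place the saddle point between the two ends? The saddle point is central, and the two breaking bonds have made 55% of their change in bond order on average at the transition state.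

Does charge collect on either end of the bond that has come further? N9 carries -0.16 e on N9 at the reactant end of the path and then -0.37 e on N9 at the transition state. C7 has -0.13 e on C7 at the reactant end of the path and then -0.12 e on C7 at the transition state.

How high is the climb? What follows is electronic energy at ωB97M-V/def2-TZVP on geometries from B3LYP-D3(BJ)/def2-SVP in the gas phase, with each barrier counted from the minimum at the reactant end of the path, wherever nothing else is named. The ring has to cross a 59.4 kcal/mol barrier in electronic energy above the minimum at the reactant end of the path at ωB97M-V/def2-TZVP//B3LYP-D3(BJ)/def2-SVP in the gas phase.

And where does the step end? The two products stand at a 14.9 kcal/mol reaction energy in electronic energy between the minima at the two ends of the path at ωB97M-V/def2-TZVP//B3LYP-D3(BJ)/def2-SVP in the gas phase.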